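The question is this: for the step `C[C@H:7]([OH:9])[C@H:2](N)[C@@H:4](C)N>>C[C@H:7]([C@@H:2](N)[OH:9])[C@@H:4](C)N`, how high is the barrier, how long are the changing bonds at the transition state, and where on the path does that transition state stand?

The forecaster reasoned that this would be a concerted exchange of two groups between two adjacent carbons. The forecaster pictured one cyclic arrangement of C7, C2, C4 and O9 at the saddle. The forecaster thought that both migrating groups would bridge the central carbon-carbon bond in that arrangement. The forecaster argued that the step should be expensive because two strong single bonds would be half broken at once. The forecaster expected little compensation from any pi system or lone pair in the middle of the path. The forecaster thought that the substituents would help only slightly. The amino group on C2 might ease the loosening of C2-C4, and the lone pairs of the migrating oxygen might lend some help to a bridged geometry. The methyl groups on C7 and C4 would add only a little electron release. The forecaster concluded that the barrier would lie in the range typical of uncatalysed concerted double migrations, well above ordinary bond rotations or proton transfers.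

The drawn structures supply the next point. In the reactant the amino group and the hydroxyl oxygen stand on neighbouring carbons, and in the product both stand on C2. The forecaster judged that these two arrangements should be close in energy. The forecaster reasoned that the step should therefore be roughly thermoneutral and that the transition state should be central. The forecaster assumed that both migrating bonds would be roughly half transferred at the saddle. The forecaster expected C2-C4 to be clearly stretched there. The forecaster expected C2-O9 to stand at a similar, slightly shorter distance because a carbon-oxygen bond would be shorter than a carbon-carbon bond.

Now the calculation. The reactant has C2 bonded to C4 and C7 bonded to O9, and the product has C7 bonded to C4 and C2 bonded to O9. So C2-C4 and C7-O9 break, while C7-C4 and C2-O9 form. At the transition state the reacting atoms form a ring of four atoms.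

The calculation gives C2-C4 at 1.55 Å at the reactant end of the path and C2-C4 at 2.35 Å at the transition state. The forecast of 2.05 Å for C2-C4 is 0.30 Å shorter than the calculated value. The optimised geometries of the forming carbon-oxygen bond have C2-O9 at 1.42 Å at the product end of the path and C2-O9 at 2.30 Å at the transition state. The forecast of 1.95 Å for C2-O9 is 0.35 Å shorter than the calculated value. The other breaking bond comes with C7-O9 at 1.42 Å at the reactant end of the path and C7-O9 at 2.11 Å at the transition state. The other forming bond comes with C7-C4 at 1.56 Å at the product end of the path and C7-C4 at 2.27 Å at the transition state.

The next question is how far each bond has come. The charges are IAO charges and the bond orders are of Wiberg's kind, in the IAO basis. The breaking pair shows C2-C4 with a bond order of 0.22 at the transition state and C7-O9 with a bond order of 0.25. The bond order of C2-O9 at the transition state, 0.15, is smaller than that of C7-C4, 0.30. C2-C4 stands at 78% of its change in bond order at the transition state, and C7-O9 stands at 77% of its change in bond order. C7-C4 stands at 31% of its change in bond order, and C2-O9 stands at 14% of its change in bond order. Taken one by one, the breaking bonds are further along than the forecaster's guess of roughly half, and the forming bonds fall short of it. At the transition state, C2-C4 is further along than C2-O9, and C7-O9 is further along than C7-C4 at the transition state. The path has a single stage. The four forming and breaking bonds have made 50% of their change in bond order on average at the transition state, with a synchronicity of 0.64 at the transition state. The blind forecast that the transition state would be central holds: this is a central transition state.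

The atoms of the ring come next. The migrating oxygen has a charge of -0.54 e on O9 at the reactant end of the path and a charge of -0.83 e on O9 at the transition state. The carbon that receives it has a charge of -0.03 e on C2 at the reactant end of the path and a charge of 0.11 e on C2 at the transition state.

What remains is the height of the climb. What follows is electronic energy at B3LYP-D3(BJ)/def2-SVP in the gas phase wherever nothing else is named, with each barrier counted from the minimum at the reactant end of the path. The calculation puts the step at a barrier in electronic energy above the minimum at the reactant end of the path at B3LYP-D3(BJ)/def2-SVP in the gas phase that comes to 88.2 kcal/mol. The blind forecast of 60.0 kcal/mol for the barrier in electronic energy above the minimum at the reactant end of the path at B3LYP-D3(BJ)/def2-SVP in the gas phase lies 28.2 kcal/mol under the calculated value.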